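What could the forecaster see? The two structures, the bonds that change, the level and the medium. What stayed hidden? Every number of the calculation. I start from the same place.

The step as drawn: `FC(F)[CH2:5][OH:4].FC(F)[C:8](C1CCCC1)=[O:7]>>FC(F)[CH:5]=[O:4].FC(F)[C@@H:8](C1CCCC1)[OH:7]`.

The step drawn here, read from left to right, is an uncatalysed transfer of two hydrogens from an alcohol to a carbonyl group.

Partner A is `[OH:4][CH2:5]C(F)F`, which bears H4, H5, O4 and C5, and partner B is `[O:7]=[C:8](C(F)F)C1CCCC1`, which bears O7 and C8.

I read off the drawing. C5 carries H5, and O4 carries H4. H5-C5 breaks and H5-C8 forms. O4-H4 breaks and H4-O7 forms. So two bonds form and two break. C5-O4 rises to a double bond. C8-O7 drops to a single bond. C5 and C8 each carry a difluoromethyl group. C8 also carries a cyclopentyl group.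

The forecaster pictured both hydrogens moving in one concerted motion through a cyclic arrangement. It reasoned that the partners would have to assemble that arrangement by themselves. It judged that a double transfer between neutral partners would be expensive. The forecaster thought that the pull of the two difluoromethyl groups would roughly cancel. It reasoned that this pull should help C8 accept H5 as much as it should hinder C5 in giving H5 up. The forecaster concluded that such a balanced exchange should pass through a central transition state. It expected H4 to sit close to O7, since the two oxygens should stand close together. It expected H5 to sit at a greater distance from C8, since the two carbons should stand farther apart. It concluded that the barrier should reflect the expense of the whole transfer.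

Now the calculation, one item at a time. The path runs in one stage, and the saddle point has a single imaginary frequency of 1436i cm-1.

I want the height next. Energies are given in electronic energy with zero-point energy at ωB97M-V/def2-TZVP//B3LYP-D3(BJ)/def2-SVP in the gas phase and a barrier is counted from the complex of the two partners, unless something else is named. I split the cost by partner. The 52.8 kcal/mol of electronic energy to distort partner A, the 17.5 kcal/mol of electronic energy to distort partner B and the electronic interaction energy of -49.4 kcal/mol between them add up to the barrier of 20.9 kcal/mol in electronic energy above the separated molecules at B3LYP-D3(BJ)/def2-SVP in the gas phase. The climb I am after is a barrier that comes to 30.9 kcal/mol in electronic energy with zero-point energy above the complex of the two partners at ωB97M-V/def2-TZVP//B3LYP-D3(BJ)/def2-SVP in the gas phase. The blind forecast of 40.0 kcal/mol for the barrier in electronic energy with zero-point energy above the complex of the two partners at ωB97M-V/def2-TZVP//B3LYP-D3(BJ)/def2-SVP in the gas phase lies 9.1 kcal/mol over the calculated value. The step itself comes with a reaction energy of 2.7 kcal/mol in electronic energy with zero-point energy between the minima at the two ends of the path at ωB97M-V/def2-TZVP//B3LYP-D3(BJ)/def2-SVP in the gas phase.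

Now the orbitals. The gap from the HOMO of partner B to the LUMO of partner A at B3LYP-D3(BJ)/def2-SVP, 8.2 eV, is larger than the gap from the HOMO of partner A to the LUMO of partner B at B3LYP-D3(BJ)/def2-SVP, 6.7 eV.

I go to the moving atoms. Take H5. The optimised structure has H5-C8 at 1.35 Å at the transition state. The forecast of 1.40 Å for H5-C8 is 0.05 Å longer than the calculated value and counts as a hit. On the C5 side the path runs from H5-C5 at 1.11 Å at the reactant end of the path to H5-C5 at 1.33 Å at the transition state.

Take H4. At the saddle point I find H4-O7 at 1.17 Å. The forecast of 1.20 Å for H4-O7 is 0.03 Å longer than the calculated value and counts as a hit. On the O4 side the path runs from O4-H4 at 0.97 Å at the reactant end of the path to O4-H4 at 1.22 Å at the transition state.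

Then the electrons. Charges are IAO charges and bond orders are Wiberg bond orders in the IAO basis, at B3LYP-D3(BJ)/def2-SVP. Partner A has given up 0.19 e of charge at the transition state, and partner B has taken up 0.19 e of charge at the transition state. On partner A I see -0.06 e on C5 at the reactant end of the path and then 0.11 e on C5 at the transition state. On partner B I see 0.36 e on C8 at the reactant end of the path and then 0.24 e on C8 at the transition state.

Now the bond orders around each hydrogen. H5 stands between a bond order of 0.44 for H5-C8 and a bond order of 0.47 for H5-C5. H4 stands between a bond order of 0.46 for H4-O7 and a bond order of 0.41 for O4-H4. The two carbon-oxygen bonds show a bond order of 1.33 for C5-O4 and a bond order of 1.28 for C8-O7.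

How far has each bond come? H5-C8 has made 48% of its change in bond order, and H5-C5 has made 49% of its change in bond order. H4-O7 has made 56% of its change in bond order, and O4-H4 has made 56% of its change in bond order. On average the four forming and breaking bonds stand at 52% of their change in bond order. The blind forecast that the transition state would be central holds: the saddle point is central.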